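On seeing `C=[CH:5][CH2:6][C:7](=[O:4])[NH:1]N` set beside `[O:4]=[C:7]=[CH2:6]` and `C=[CH:5][NH:1]N`, the forecaster thought of a ring of four reacting atoms with poor orbital overlap. The forecaster reasoned that two strong bonds would have to be given up, a carbon-carbon single bond to a vinylic carbon and the amide bond. It reasoned that the lone pair on nitrogen could reach toward the vinylic carbon, and that the neighbouring double bond could take up some electron density. The forecaster judged that displacing a carbon group from such a carbon should be hard all the same, and it expected a very high barrier. The forecaster argued that the cost of the products and the need to build the linear ketene unit should make the transition state late, and that both breaking bonds should be strongly stretched there. It thought that acylium-like character at the carbonyl carbon would let the amide bond lengthen a great deal. The forecaster expected the carbon-carbon bond to be stretched too, though by a smaller amount.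

What has to be known before any of this can be weighed? To begin with, what the drawn structures fix. In the reactant N1 is bonded to C7, and C6 sits between C5 and C7. In the products N1 is bonded to C5, while C6, C7 and O4 make up the ketene. Between the two pictures N1-C5 forms, C6-C5 breaks and N1-C7 breaks. The drawn single bond C6-C7 rises to a double bond. The next thing to know is where the numbers come from.

The energies are electronic energies at B3LYP-D3/TZVP in the gas phase, each side as the set optimised it, each molecule on its own: the energies and the saddle point come from the RGD1 data set, which assigned the saddle point to this reaction with a trained classifier and reports no path followed from it at a DFT level. Ours are the bond orders (Wiberg, IAO basis) and the IAO charges, at B3LYP-D3(BJ)/def2-SVP on the set's geometries.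

How long is the carbon-carbon bond at the saddle point? The optimised structure has a C6-C5 distance of 1.97 Å at the transition state. On that length, the forecast of 2.10 Å for C6-C5 came out 0.13 Å too long, which counts as a hit. And the amide bond? The same structure shows an N1-C7 distance of 1.58 Å. The forecast of 2.20 Å for N1-C7 came out 0.62 Å too long. The guess that the carbon-carbon bond would be stretched less than the amide bond does not hold. The new bond belongs in this picture as well, with an N1-C5 distance of 1.67 Å.

Lengths alone do not say what share of its change each bond has made, and the bond orders are the quantity to ask for. The analysis finds N1-C5 with a bond order of 0.69, C6-C5 with a bond order of 0.51 and N1-C7 with a bond order of 0.75. Set against one another, the bond order of N1-C7 at the transition state, 0.75, is larger than that of C6-C5, 0.51. In shares of the change: N1-C5 has made 60% of its change in bond order at the transition state, C6-C5 has made 50% of its change in bond order, and N1-C7 has made 37% of its change in bond order. For the two bonds at nitrogen, N1-C5 is further along than N1-C7 at the transition state. What does this come to across the three bonds? The three forming and breaking bonds have made 49% of their change in bond order on average at the transition state. As to where the saddle point lies between the two sides, the blind forecast that the transition state would be late does not hold: the saddle point is central.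

The energies remain. How do the two sides compare? The calculation gives a reaction energy of 39.9 kcal/mol. What does the back reaction face? It meets a reverse barrier of 46.1 kcal/mol above the separate products. And how high is the climb in the forward direction? The saddle point stands as an 86.1 kcal/mol barrier above the reactant. Against this number, the blind forecast of 90.0 kcal/mol for the barrier came out 3.9 kcal/mol too high.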